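Start with what is drawn. The reactant `NC(=O)c1c[cH:6][cH:10][cH:8][c:1]1[O:11][CH2:7][CH:3]=[CH2:4]` is a benzene ring that carries a primary amide group and, on the neighbouring ring carbon C1, an allyl ether: O11 sits on C1 and is tied to the methylene carbon C7, which goes on to C3 and the terminal alkene carbon C4. On the other side of C1 stands C8, a ring carbon that bears only a hydrogen. The product `NC(=O)C1=C[CH:6]=[CH:10][C@H:8]([CH2:4][CH:3]=[CH2:7])[C:1]1=[O:11]` is a cyclohexadienone. C8 now holds the allyl chain through C4 and has four different neighbours, O11 is a carbonyl oxygen on C1, and C7 is the free alkene end.

The bookkeeping is short. C8-C4 forms. O11-C7 breaks. C1-O11 rises to a double bond, and so does C7-C3, whereas C3-C4 drops to a single bond. Six atoms, O11, C1, C8, C4, C3 and C7, make up the ring at the transition state, a chair, and the change in the ring bonds C8-C10 and C10-C6 lies outside it.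

A forecaster who saw only the structures reasoned that such a shift of an allyl group would pass over a single saddle, so no intermediate was expected. It reasoned that bond breaking and bond making should fall in the same region of the path, and it guessed that neither would run ahead of the other. The forecaster thought that the amide next to the ether oxygen should ease the climb somewhat, while giving up the benzene ring should make it costlier than in open-chain cases. The forecaster pictured a saddle point with the ring of partial bonds roughly midway between the two ends.

Now to the path itself, and two conventions come with it: the level is B3LYP-D3(BJ)/def2-SVP in the gas phase and the energies are given in electronic energy, unless something else is named; a barrier is counted from the minimum at the reactant end of the path. Also, bond orders are Wiberg bond orders in the IAO basis.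

What to watch on the way up is the pair of distances at the two ends of the allyl chain, C7 to oxygen and C4 to the ring. In the calculation, 23% into the stretch of the path in which the bonds change, the electronic energy at B3LYP-D3(BJ)/def2-SVP in the gas phase stands at 20.8 kcal/mol above the minimum at the reactant end of the path; C8-C4 is 2.52 Å long (bond order 0.11), O11-C7 is 1.82 Å long (0.62).

Next look at the same two contacts at the top of the profile. There, 51% into that stretch the energy stands at 27.2 kcal/mol; C8-C4 is 2.26 Å long (bond order 0.33), O11-C7 is 2.16 Å long (0.28). The climb comes out as a barrier of 27.2 kcal/mol in electronic energy above the minimum at the reactant end of the path at B3LYP-D3(BJ)/def2-SVP in the gas phase. On the same geometries, a second functional returns a barrier of 34.5 kcal/mol in electronic energy above the minimum at the reactant end of the path at ωB97M-V/def2-TZVP//B3LYP-D3(BJ)/def2-SVP in the gas phase. On the height of the hill, the blind forecast of 32.0 kcal/mol for the barrier in electronic energy above the minimum at the reactant end of the path at B3LYP-D3(BJ)/def2-SVP in the gas phase was 4.8 kcal/mol too high.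

How many humps does the profile have? The blind forecast that the path would run in one stage holds: the path runs in one stage. Where along the way does the top sit? Regarding its location, the forecast that the transition state would be central holds: judged by how far the bond changes have come, the transition state is central.

That leaves the question of which end of the allyl chain moves when. O11-C7 reaches half of its change at 36% of the stretch of the path in which the bonds change, and C8-C4 reaches half of its change at 63% of that stretch. As to the sequence, the blind forecast that the two bonds would change together along the path does not hold: along the path C8-C4 lags behind O11-C7.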